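How does `CCC(C)=[N+]=[N-]` add to `C1=CC1`, and how do its two possible stereoisomeric products compare?

Let us begin with what the drawings show. In `CC[C:6](C)=[N+:7]=[N-:1]` a chain of three heavy atoms, C6, N7 and N1, carries the formal charges: N7 is positive and N1 is negative. C6 bears two alkyl groups, one methyl and one ethyl, and no hydrogen. In `C1[CH:4]=[CH:2]1` the double bond joins C4 and C2, each of which bears one hydrogen, and a single methylene carbon bridges them to close a three-membered ring.

Now pair up the ends. C6 and N1 are the two termini of the chain, and C4 and C2 are the two ends of the double bond. Two new bonds form, C6-C4 and N1-C2. C6-N7 drops to a single bond, and C4-C2 drops to a single bond. At the transition state the reacting atoms form a ring of five atoms. The product holds a five-membered ring fused to the three-membered ring. In that new ring a double bond joins N7 and N1, and C6 still carries its methyl and ethyl groups.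

So where is the fork? Both paths change the same bonds, and they part only in the configuration of the product. Path 1 is `CC[C:6](C)=[N+:7]=[N-:1].C1[CH:4]=[CH:2]1>>CC[C@:6]1(C)[N:7]=[N:1][C@H:2]2C[C@@H:4]12`, leading to `CC[C@]1(C)N=N[C@H]2C[C@H]21`. Path 2 is `CC[C:6](C)=[N+:7]=[N-:1].C1[CH:4]=[CH:2]1>>CC[C@:6]1(C)[N:7]=[N:1][C@@H:2]2C[C@H:4]12`, leading to `CC[C@:6]1(C)[N:7]=[N:1][C@@H:2]2C[C@@H:4]21`. Compare the two products as drawn: C6 has the same descriptor in both, while C2 and C4 carry the opposite one. The two are diastereomers.

The forecaster reasoned that the paths would differ in which group on C6 would end up on the same side as the cyclopropane methylene. The forecaster pictured the methyl group on that side in path 1 and the ethyl group there in path 2. The forecaster thought that the group on that side would feel the methylene as the new C6-C4 bond formed. The forecaster judged the ethyl group to be slightly larger than the methyl group. The forecaster expected that path 1 would have the lower barrier.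

Barriers are counted from the separated molecules; unless something else is named they are given in electronic energy, in the gas phase, at ωB97M-V/def2-TZVP//B3LYP-D3(BJ)/def2-SVP. Concerning the two barriers, the blind forecast that path 1 would have the lower barrier does not hold: the barrier in electronic energy above the separated molecules at ωB97M-V/def2-TZVP//B3LYP-D3(BJ)/def2-SVP in the gas phase on path 2, 5.9 kcal/mol, and that on path 1, 5.8 kcal/mol, are about the same. Set as a pair, the barrier in electronic energy above the separated molecules at ωB97M-V/def2-TZVP//B3LYP-D3(BJ)/def2-SVP in the gas phase of path 1 and that of path 2 lie 0.1 kcal/mol apart, which counts as about the same. For the choice between the paths, path 1 and path 2 lie too close to name a winner.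

What do the transition states themselves look like? By bond order is meant the Wiberg bond order in the IAO basis, at B3LYP-D3(BJ)/def2-SVP. In the optimised structures, the transition state is early in both paths. With the two structures laid side by side, the two paths are about the same in the C6-C4 distance, the N1-C2 distance, the mean share of their change in bond order that the two forming bonds have made and the synchronicity, all at the transition state.

For those same structures, the barrier in electronic energy above the separated molecules at B3LYP-D3(BJ)/def2-SVP in the gas phase on path 2, 3.0 kcal/mol, and that on path 1, 2.9 kcal/mol, are about the same. At the product side of the step, the reaction energy in electronic energy between the separate, relaxed molecules of the two sides at ωB97M-V/def2-TZVP//B3LYP-D3(BJ)/def2-SVP in the gas phase on path 2, -69.0 kcal/mol, and that on path 1, -69.3 kcal/mol, are about the same.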